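The ring of atoms in which the bonds change belongs to the saddle point of this reaction: `C[C:2](C)=[C:6]=O.O=[C:4]=[O:3]>>C[C:2]1(C)[C:4](=O)[O:3][C:6]1=O`.

This step is classed by the bonds that change in it: a carbon-carbon bond forms, a carbon-oxygen bond forms, a carbon-carbon double bond becomes a single bond and a carbon-oxygen double bond becomes a single bond; the other members are steps that start from two molecules, taken from a public data set and computed anew, that share this pattern. The class takes in which changing bonds share an atom and leaves out all else in a structure; in size the members go up to 10 non-hydrogen atoms.

Which atoms make up that ring? At the saddle point the reacting atoms C2, C4, O3 and C6 form a ring of four atoms. Two of them come from each molecule.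

What are the two molecules? One is dimethylketene, `C[C:2](C)=[C:6]=O`. In it C2 carries two methyl groups and a double bond to C6, and C6 carries a double bond to an oxygen. The other is carbon dioxide, `O=[C:4]=[O:3]`. In it C4 stands between two double-bonded oxygens, and O3 is one of these.

Which bonds change? C2-C4 forms, joining the carbon with the methyl groups to the carbon of carbon dioxide. C6-O3 forms, joining the carbon that bears the ketene oxygen to an oxygen of carbon dioxide. C2-C6 drops to a single bond, and C4-O3 drops to a single bond.

What else sits at the reacting atoms? None of the four bears a hydrogen, and the two methyl groups on C2 are the only alkyl groups in the reaction.

What is new in the product, `C[C:2]1(C)[C:4](=O)[O:3][C:6]1=O`? It is a cyclic anhydride: O3 links C4 and C6, each of which bears one double-bonded oxygen, and C2 bears both methyl groups between them.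

B3LYP-D3(BJ)/def2-SVP for energies, geometries and harmonic frequencies alike, ideal gases at 298.15 K and 1 atm each; in this class two molecules meet at the saddle point, and barriers count from the separated molecules. Zero-point energy, thermal enthalpy and entropy all change on the way up; the first two changes, and minus the temperature times the third, make the electronic barrier a free energy of activation. In free energy the barrier of this step reads 37.8 kcal/mol, in electronic energy 26.5 kcal/mol: they differ by the correction, +11.3 kcal/mol. +11.3 kcal/mol is the entropy term by itself: where two molecules moved and turned freely, one unit does so at the saddle point, and the rest has become vibration. Among 181 steps of this class the correction runs from +12.1 kcal/mol to +15.3 kcal/mol in four cases of five, with +13.7 kcal/mol as its median; the step told here lies under that range. On a further step of the class add 13.7 kcal/mol to the electronic barrier and keep a margin of 1.6 kcal/mol: that held in at least four of five counted steps. Applied here the rule yields 40.2 kcal/mol, the calculation 37.8 kcal/mol; that leaves 2.4 kcal/mol, which is outside the margin.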